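Question: what barrier does each level of theory give for the step `C1CC1[N+:7](=[CH2:5])[O-:1].C/[CH:4]=[CH:6]/C(F)(F)F>>C[C@H:4]1[O:1][N:7](C2CC2)[CH2:5][C@@H:6]1C(F)(F)F` on one shared set of geometries?

Two bonds have to be made, C5-C6 and O1-C4. C5 is the methylene end of the nitrone, N7 is its middle atom with the positive formal charge, and O1 is its other end with the negative formal charge. On the alkene, C4 carries the methyl group and C6 carries the trifluoromethyl group. Two drawn double bonds are lost as such: C5-N7 drops to a single bond, and C6-C4 drops to a single bond. The three-membered carbon ring on N7 is drawn alike on both sides. In the product, O1, N7, C5, C6 and C4 stand in a ring of five atoms, and the formal charges are gone.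

The step drawn here, read from left to right, is a 1,3-dipolar cycloaddition of a nitrone to an alkene.

The saddle point and the minima on both sides were optimised at B3LYP-D3(BJ)/def2-SVP, and every other level is a single point on those geometries. Three questions are open. How high is the barrier at each level? What reaction energy does each level give? How far does each barrier lie from the value at the geometry's own level?

Now the energies: the level is B3LYP-D3(BJ)/def2-SVP in the gas phase, the energies are given in electronic energy and a barrier is counted from the separated molecules, unless something else is named. The starting value is a 3.7 kcal/mol barrier above the separated molecules, in electronic energy at B3LYP-D3(BJ)/def2-SVP in the gas phase. The first single point yields a 12.1 kcal/mol barrier above the separated molecules, in electronic energy at B3LYP/6-31G(d)//B3LYP-D3(BJ)/def2-SVP in the gas phase. With the same basis set, the next level yields a 3.7 kcal/mol barrier above the separated molecules, in electronic energy at B3LYP-D3(BJ)/6-31G(d)//B3LYP-D3(BJ)/def2-SVP in the gas phase. Two other levels complete the series. One of them has a 7.8 kcal/mol barrier above the separated molecules, in electronic energy at M06-2X/6-311+G(d,p)//B3LYP-D3(BJ)/def2-SVP in the gas phase. The other has a 9.3 kcal/mol barrier above the separated molecules, in electronic energy at ωB97M-V/def2-TZVP//B3LYP-D3(BJ)/def2-SVP in the gas phase.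

The same five levels also describe the step as a whole. The starting value here is a -32.9 kcal/mol reaction energy between the separate, relaxed molecules of the two sides, in electronic energy at B3LYP-D3(BJ)/def2-SVP in the gas phase. The two single points in the same series give a -27.5 kcal/mol reaction energy between the separate, relaxed molecules of the two sides, in electronic energy at B3LYP/6-31G(d)//B3LYP-D3(BJ)/def2-SVP in the gas phase and a -34.6 kcal/mol reaction energy between the separate, relaxed molecules of the two sides, in electronic energy at B3LYP-D3(BJ)/6-31G(d)//B3LYP-D3(BJ)/def2-SVP in the gas phase. The remaining two levels give a -36.9 kcal/mol reaction energy between the separate, relaxed molecules of the two sides, in electronic energy at M06-2X/6-311+G(d,p)//B3LYP-D3(BJ)/def2-SVP in the gas phase and a -36.5 kcal/mol reaction energy between the separate, relaxed molecules of the two sides, in electronic energy at ωB97M-V/def2-TZVP//B3LYP-D3(BJ)/def2-SVP in the gas phase.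

That leaves the third question, taken in the same order of levels. With B3LYP-D3(BJ)/def2-SVP as the reference, B3LYP/6-31G(d)//B3LYP-D3(BJ)/def2-SVP gives a barrier, counted from the separated molecules, that is 8.4 kcal/mol higher, in electronic energy in the gas phase. Next, from B3LYP-D3(BJ)/def2-SVP to B3LYP-D3(BJ)/6-31G(d)//B3LYP-D3(BJ)/def2-SVP the barrier, counted from the separated molecules, moves by 0.0 kcal/mol: the two values count as about the same; both barriers are in electronic energy in the gas phase. For the third single point, with B3LYP-D3(BJ)/def2-SVP as the reference, M06-2X/6-311+G(d,p)//B3LYP-D3(BJ)/def2-SVP gives a barrier, counted from the separated molecules, that is 4.1 kcal/mol higher, in electronic energy in the gas phase. Finally, with B3LYP-D3(BJ)/def2-SVP as the reference, ωB97M-V/def2-TZVP//B3LYP-D3(BJ)/def2-SVP gives a barrier, counted from the separated molecules, that is 5.6 kcal/mol higher, in electronic energy in the gas phase.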